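`CO[B:6](OC)[CH2:4][CH:7]=[CH2:1].FC(F)[CH:2]=[O:5]`

Look first at what is drawn. Boron, B6, carries two methoxy groups and a three-carbon chain, bound through C4, whose double bond lies between C7 and C1. The carbonyl carbon C2 carries a hydrogen and a difluoromethyl group. Here is the whole step: `CO[B:6](OC)[CH2:4][CH:7]=[CH2:1].FC(F)[CH:2]=[O:5]>>CO[B:6](OC)[O:5][C@H:2](C(F)F)[CH2:1][CH:7]=[CH2:4]`. As drawn, from left to right, this step is an allylboration of an aldehyde.

Which bonds change? C1-C2 forms and B6-O5 forms, while C4-B6 breaks. C7-C4 rises to a double bond, C1-C7 drops to a single bond, and O5-C2 drops to a single bond. At the transition state the reacting atoms form a ring of six atoms, a boat.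

What might you say from these structures alone? The forecaster reasoned that the two methoxy groups would blunt the Lewis acidity of boron and push the barrier up. It reasoned that the difluoromethyl group would make C2 a better electrophile and pull the barrier down. The forecaster judged that the boat shape would add to the barrier through eclipsing along the forming C1-C2 bond. The forecaster reasoned that the new boron-oxygen bond and the loss of the carbonyl pi bond would carry the step downhill. It expected the aldehyde to gain further by losing its carbonyl.

So how high is the barrier? What follows is electronic energy at ωB97M-V/def2-TZVP on geometries from B3LYP-D3(BJ)/def2-SVP in the gas phase wherever nothing else is named, with each barrier counted from the separated molecules. The calculation gives a barrier in electronic energy above the separated molecules at ωB97M-V/def2-TZVP//B3LYP-D3(BJ)/def2-SVP in the gas phase that comes to 9.0 kcal/mol. As for the climb, the blind forecast of 14.0 kcal/mol for the barrier in electronic energy above the separated molecules at ωB97M-V/def2-TZVP//B3LYP-D3(BJ)/def2-SVP in the gas phase lies 5.0 kcal/mol over the calculated value.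

What does the zero-point energy do? Next comes a barrier in electronic energy with zero-point energy above the separated molecules at ωB97M-V/def2-TZVP//B3LYP-D3(BJ)/def2-SVP in the gas phase that comes to 10.4 kcal/mol. For enthalpy, you read a barrier in enthalpy above the separated molecules at ωB97M-V/def2-TZVP//B3LYP-D3(BJ)/def2-SVP in the gas phase that comes to 9.3 kcal/mol.

The free energy of activation is the free-energy gap between the saddle point and the separated molecules, the quantity that enters the rate of the step. For free energy you find a barrier in free energy (harmonic, 1 atm) above the separated molecules at ωB97M-V/def2-TZVP//B3LYP-D3(BJ)/def2-SVP in the gas phase that comes to 26.0 kcal/mol. With the low modes after Grimme, you have a barrier in free energy (low modes after Grimme, 1 atm) above the separated molecules at ωB97M-V/def2-TZVP//B3LYP-D3(BJ)/def2-SVP in the gas phase that comes to 25.4 kcal/mol. Changing the standard state, you read a barrier in free energy (harmonic, 1 M) above the separated molecules at ωB97M-V/def2-TZVP//B3LYP-D3(BJ)/def2-SVP in the gas phase that comes to 24.1 kcal/mol. The same change with the low modes after Grimme leaves you a barrier in free energy (low modes after Grimme, 1 M) above the separated molecules at ωB97M-V/def2-TZVP//B3LYP-D3(BJ)/def2-SVP in the gas phase that comes to 23.5 kcal/mol.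

Now keep the geometries and change the level. The barrier in electronic energy above the separated molecules in the gas phase, always with the saddle point and the minima on both sides as optimised at B3LYP-D3(BJ)/def2-SVP, comes to 2.3 kcal/mol at B3LYP-D3(BJ)/def2-SVP, 11.4 kcal/mol at B3LYP/6-31G(d), 2.3 kcal/mol at M06-2X/6-31G(d), 6.2 kcal/mol at PBE0-D3(BJ)/def2-TZVP and 9.0 kcal/mol at ωB97M-V/def2-TZVP. Take the levels one at a time. Set against B3LYP-D3(BJ)/def2-SVP, B3LYP/6-31G(d)//B3LYP-D3(BJ)/def2-SVP raises the barrier, counted from the separated molecules, by 9.0 kcal/mol, both in electronic energy in the gas phase. Then, set against B3LYP-D3(BJ)/def2-SVP, M06-2X/6-31G(d)//B3LYP-D3(BJ)/def2-SVP moves the barrier, counted from the separated molecules, by 0.0 kcal/mol, which counts as about the same, both in electronic energy in the gas phase. And then, set against B3LYP-D3(BJ)/def2-SVP, PBE0-D3(BJ)/def2-TZVP//B3LYP-D3(BJ)/def2-SVP raises the barrier, counted from the separated molecules, by 3.9 kcal/mol, both in electronic energy in the gas phase.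

What does a continuum solvent do to the barrier? Going from the gas phase to a conductor-like polarizable continuum model of toluene at B3LYP-D3(BJ)/def2-SVP, in electronic energy, moves the barrier, counted from the separated molecules, by 0.3 kcal/mol, which counts as about the same, and going from the gas phase to the SMD (solvation model based on density) continuum model of toluene at B3LYP-D3(BJ)/def2-SVP, in electronic energy, moves the barrier, counted from the separated molecules, by 0.8 kcal/mol, which counts as about the same. Going from the gas phase to a conductor-like polarizable continuum model of acetonitrile at B3LYP-D3(BJ)/def2-SVP, in electronic energy, moves the barrier, counted from the separated molecules, by 0.4 kcal/mol, which counts as about the same, and going from the gas phase to the SMD (solvation model based on density) continuum model of acetonitrile at B3LYP-D3(BJ)/def2-SVP, in electronic energy, moves the barrier, counted from the separated molecules, by 0.5 kcal/mol, which counts as about the same.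

Where does the step lead? It has a reaction energy in electronic energy between the separate, relaxed molecules of the two sides at ωB97M-V/def2-TZVP//B3LYP-D3(BJ)/def2-SVP in the gas phase that comes to -51.7 kcal/mol. The blind forecast of -26.0 kcal/mol for the reaction energy in electronic energy between the separate, relaxed molecules of the two sides at ωB97M-V/def2-TZVP//B3LYP-D3(BJ)/def2-SVP in the gas phase lies 25.7 kcal/mol over the calculated value. The path has a reaction energy in electronic energy between the minima at the two ends of the path at ωB97M-V/def2-TZVP//B3LYP-D3(BJ)/def2-SVP in the gas phase that comes to -46.2 kcal/mol. It also has a reaction energy in electronic energy between the minima at the two ends of the path at B3LYP-D3(BJ)/def2-SVP in the gas phase that comes to -46.0 kcal/mol.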